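Start with what is drawn. One partner, `[H]/[N:6]=[CH:4]\N`, has a carbon-nitrogen double bond between C4 and N6; C4 also carries an amino group, and N6 carries one hydrogen. The other partner, `NN[CH2:3][OH:5]`, has a carbon, C3, that bears the hydrogen H3, the hydroxyl oxygen O5 with its hydrogen H5, and a hydrazine nitrogen. The products are `N[CH2:4][NH2:6]` and `NN[CH:3]=[O:5]`. Two hydrogens change hands. H3-C3 breaks and C4-H3 forms, which moves the carbon-bound hydrogen across. H5-O5 breaks and N6-H5 forms, which moves the hydroxyl hydrogen across. C3-O5 rises to a double bond and C4-N6 drops to a single bond. The reacting atoms C3, H3, C4, N6, H5 and O5 make a ring of six at the transition state.

What would one expect from these structures alone? The forecaster reasoned that the hydrazine nitrogen on C3 would push electron density toward the carbon-hydrogen bond and help H3 to leave as a hydride. It thought that the amino group on C4 would make that carbon a poor taker of hydride as long as N6 stayed neutral. The forecaster argued that C4 would become willing to take H3 once N6 began to pick up H5. From this it expected the proton transfer from O5 to N6 to run ahead of the hydride shift, and it expected a path through one transition state with the character of two stages. The forecaster judged that the donor group and a release of energy over the step would put the transition state near the middle of the bond changes. For the height, the forecaster assumed that a double hydrogen transfer with such a helped donor should cost a moderate amount.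

Two conventions come before the numbers. For the energies, barriers are counted from the complex of the two partners; unless something else is named they are given in electronic energy, in the gas phase, at B3LYP-D3(BJ)/def2-SVP. For the bonds, by bond order is meant the Wiberg bond order in the IAO basis, by charge the IAO charge.

Now walk along the path, watching the two hydrogens in turn. On the way up, look at H5 between O5 and N6, and at H3 between C3 and C4: 24% into the stretch of the path in which the bonds change, the electronic energy at B3LYP-D3(BJ)/def2-SVP in the gas phase stands at 19.5 kcal/mol above the complex of the two partners; C4-H3 is 1.82 Å long (bond order 0.06), N6-H5 is 1.51 Å long (0.22), H3-C3 is 1.09 Å long (0.88), H5-O5 is 1.02 Å long (0.66).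

Where does the top lie? In the calculation, the transition state lies at 50% of the stretch of the path in which the bonds change. On its position: the blind forecast that the transition state would be central holds: judged by how far the bond changes have come, the transition state is central. The top of this path is a barrier in electronic energy above the complex of the two partners at B3LYP-D3(BJ)/def2-SVP in the gas phase that comes to 34.5 kcal/mol. A second energy on the same geometry shows a barrier in electronic energy above the complex of the two partners at ωB97M-V/def2-TZVP//B3LYP-D3(BJ)/def2-SVP in the gas phase that comes to 41.1 kcal/mol. On the height: the blind forecast of 24.0 kcal/mol for the barrier in electronic energy above the complex of the two partners at B3LYP-D3(BJ)/def2-SVP in the gas phase came out 10.5 kcal/mol too low.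

Do the two hydrogens cross at one time or in turn? For the hydroxyl hydrogen the calculation finds that H5-O5 is half changed at 39% of the stretch of the path in which the bonds change, and for the carbon-bound hydrogen that H3-C3 is half changed at 57% of that stretch. On the sequence: the blind forecast that H5-O5 would change before H3-C3 along the path holds: along the path H5-O5 changes before H3-C3. On the shape of the path: the forecast that the path would run in two stages does not hold: the path runs in one stage.

Past the top, the thing to look at is where H3 stands between its two carbons and what remains between H5 and O5: 76% into the stretch of the path in which the bonds change, the electronic energy at B3LYP-D3(BJ)/def2-SVP in the gas phase stands at 20.6 kcal/mol above the complex of the two partners; C4-H3 is 1.14 Å long (bond order 0.79), N6-H5 is 1.02 Å long (0.83), H3-C3 is 1.66 Å long (0.14), H5-O5 is 1.69 Å long (0.08).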